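`O=[C:9]1[CH:4]=[C:2](C(F)(F)F)[C@@H:5]1C1CC1`

Let us start with C9-C5, the one bond that has to break in `O=[C:9]1[CH:4]=[C:2](C(F)(F)F)[C@@H:5]1C1CC1>>O=[C:9]=[CH:4]/[C:2](C(F)(F)F)=[CH:5]/C1CC1`. The four ring carbons stay linked as a chain once it goes: C9 to C4, C4 to C2, C2 to C5. Along that chain the drawing rewrites the rest: C9-C4 rises to a double bond, C2-C5 rises to a double bond, and C4-C2 drops to a single bond. The step drawn here, read from left to right, is an electrocyclic ring opening of a cyclobutenone to a vinylketene.

Now the groups on the board. C9 carries the carbonyl oxygen, C4 carries a hydrogen, and C2 carries the trifluoromethyl group. C5, the one stereocentre, carries a hydrogen and the cyclopropyl group. So each end of the breaking bond is a different kind of carbon. That leaves us several open questions. How long is C9-C5 at the saddle point? Do the rewritten bonds keep pace with it? Does charge collect on either end of the breaking bond? How high is the climb, and where does the step end?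

Take the length. The optimised structures have C9-C5 at 1.57 Å at the reactant end of the path and C9-C5 at 2.09 Å at the transition state. Before we go on to bond orders, let us fix our terms: the bond orders are of Wiberg's kind, in the IAO basis and the charges are IAO charges. How far has the breaking bond come? At the saddle point we read a C9-C5 bond order of 0.43 at the transition state, and C9-C5 stands at 55% of its change in bond order. The rewritten ring bonds stand at a C9-C4 bond order of 1.30, a C2-C5 bond order of 1.28 and a C4-C2 bond order of 1.44. Where does this point lie between reactant and product? The saddle point is central. Is there a stop anywhere on the way? The path has a single stage.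

What about charge on the two carbons that part? We begin with C9 with a charge of 0.38 e at the reactant end of the path and C5 with a charge of -0.15 e. Next to these stand C9 with a charge of 0.38 e at the transition state and C5 with a charge of -0.19 e.

That brings us to the climb. What follows is electronic energy at B3LYP-D3(BJ)/def2-SVP in the gas phase, with each barrier counted from the reactant at its lowest located minimum, wherever nothing else is named. In the calculation, level after level on the same structures (the saddle point and the minima on both sides, from B3LYP-D3(BJ)/def2-SVP), the barrier in electronic energy above the reactant at its lowest located minimum in the gas phase reads 23.4 kcal/mol at B3LYP-D3(BJ)/def2-SVP, 23.5 kcal/mol at B3LYP/6-31G(d), 23.4 kcal/mol at B3LYP-D3(BJ)/6-31G(d) and 27.5 kcal/mol at ωB97X-D/def2-TZVP. Where does the step end? The computed step closes with a -5.3 kcal/mol reaction energy at B3LYP-D3(BJ)/def2-SVP in the gas phase, in electronic energy, between the reactant and the product, each at its lowest located minimum.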